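What did the forecaster think on first seeing a ketene drawn next to a ring alkene? The forecaster thought of a cycloaddition in which both new bonds would close in a single pass, though unevenly. The forecaster reasoned that the middle carbon of the ketene would accept electron density from the alkene and should therefore reach its partner carbon well ahead of the other end. The chlorine-bearing carbon was expected to hang back at a long distance, and the forecaster argued that the chlorine would steady a carbanion-like build-up there. On the barrier, the forecaster reasoned that the chlorine should make the ketene a keener electrophile. It reasoned too that an unactivated alkene and a demanding approach would keep the climb at a middling height. As for the look of the transition state, the forecaster argued that making two sigma bonds would release a good deal of energy, so the saddle point should come early.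

Now let us fix the names, so that you can follow the labels: partner A is `O=[C:9]=[CH:6]Cl`, which bears C6 and C9, and partner B is `[CH:2]1=[CH:3]CC1`, which bears C2 and C3. Read the drawing with me. The whole change is `O=[C:9]=[CH:6]Cl.C1C[CH:2]=[CH:3]1>>O=[C:9]1[C@@H:6](Cl)[C@@H:2]2CC[C@H:3]12`. C9 is the carbonyl carbon and C6 carries the chlorine. C2 and C3 are the two alkene carbons of a four-membered ring. C6-C2 forms and C9-C3 forms, so a second four-membered ring is fused onto the one already there, giving `O=C1[C@@H](Cl)[C@@H]2CC[C@H]12`.

Where do the two new bonds stand at the saddle point? Take the carbonyl end to begin with. The optimised structure has C9-C3 at 1.78 Å at the transition state. On that distance, the forecast of 1.85 Å for C9-C3 is 0.07 Å longer than the calculated value and counts as a hit. And the chlorine-bearing end? There you find C6-C2 at 2.65 Å. The forecast of 2.60 Å for C6-C2 is 0.05 Å shorter than the calculated value and counts as a hit. If you want to know which of the two the molecule is moving along as it crosses the top, look at the vibration: the saddle point has a single imaginary frequency of 307i cm-1, and of the stretching of the two forming bonds in the imaginary mode, C9-C3 makes up 93%.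

Lengths are one measure; bond orders are another. A word on terms before you use them: by bond order is meant the Wiberg bond order in the IAO basis, by charge the IAO charge, at B3LYP-D3(BJ)/def2-SVP. With that settled, C9-C3 has covered 59% of the way to its product bond order at the transition state, while C6-C2 has covered 23% of the way to its product bond order. You can also ask which way the electrons go, and the answer is that partner A has taken up 0.24 e of charge at the transition state.

How high is the climb? You need a convention before any energy means something: unless something else is named, an energy here is an electronic energy at ωB97M-V/def2-TZVP on geometries from B3LYP-D3(BJ)/def2-SVP in the gas phase, and a barrier is counted from the complex of the two partners. How much the answer depends on the method you can see at once, for on the geometries optimised at B3LYP-D3(BJ)/def2-SVP, the saddle point's and those of the minima on both sides, the barrier in electronic energy above the complex of the two partners in the gas phase comes to 17.4 kcal/mol at B3LYP-D3(BJ)/def2-SVP, 17.9 kcal/mol at B3LYP/6-31G(d), 14.6 kcal/mol at PBE0-D3(BJ)/def2-TZVP, 20.2 kcal/mol at ωB97X-D/6-311+G(d,p) and 21.7 kcal/mol at ωB97M-V/def2-TZVP. Against the last of these values, the blind forecast of 22.0 kcal/mol for the barrier in electronic energy above the complex of the two partners at ωB97M-V/def2-TZVP//B3LYP-D3(BJ)/def2-SVP in the gas phase lies 0.3 kcal/mol over the calculated value and counts as a hit.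

One question is left: where along the whole change does the saddle point sit? Here on average the two forming bonds stand at 41% of their change in bond order at the transition state. Regarding its position, the blind forecast that the transition state would be early does not hold: the transition state is central.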